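What does this step do to its atoms, and what can I carry over from its barrier to a further step?

Start with the groups at the reacting atoms, as drawn: `C[C:4](=O)[O:1]/[CH:8]=[CH:3]\[CH:5]=[N:6]\C1OCCO1>>C[C:4](=O)[N:6](C1OCCO1)/[CH:5]=[CH:3]\[CH:8]=[O:1]`. As drawn, from left to right, this step is a 1,5-shift of an acyl group from oxygen to nitrogen.

In the reactant, O1 is the ester oxygen of an enol acetate: it joins C8 to C4, the carbonyl carbon of the acetyl group, and C4 also carries a methyl group and its own carbonyl oxygen. C8 and C3 share a double bond, C3 is singly bonded to C5, and C5 is doubly bonded to N6, an imine nitrogen. Each of C8, C3 and C5 bears one hydrogen. N6 carries a five-membered dioxolane ring, attached through the ring carbon between the two ring oxygens. In the step, N6-C4 forms and O1-C4 breaks. C3-C8 drops to a single bond, C5-C3 rises to a double bond, N6-C5 drops to a single bond, and C8-O1 rises to a double bond. The product is an amide at N6 and an aldehyde at C8, with O1 as its carbonyl oxygen.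

Nothing was optimised in a solvent model: the gas-phase geometries are kept, and the energy in such a model is computed on them as they are; barriers are told in electronic energy, at B3LYP-D3(BJ)/def2-SVP; a barrier is counted from the reactant at its lowest located minimum. This step has a barrier of 10.6 kcal/mol in the gas phase and one of 12.4 kcal/mol in a conductor-like polarizable continuum model of acetonitrile; that makes a shift of +1.8 kcal/mol. Looking at all 155 counted steps of this class, the median shift of the barrier is -1.8 kcal/mol; eight of ten lie between -2.9 kcal/mol and -0.5 kcal/mol; this step, itself counted, lies above that span. As for a further step of this class, to get the barrier in the conductor-like model of acetonitrile, take 1.8 kcal/mol off the one in the gas phase; the margin on that is 1.3 kcal/mol, the span's greatest distance from the median; the margin is as wide as the shift scatters in the class and says nothing of a model's accuracy; more than half of the median shift is margin here (1.3 kcal/mol of 1.8 kcal/mol): the direction carries to a further step, the size much less so. This step's barrier by the rule is 10.6 kcal/mol less 1.8 kcal/mol, which is 8.8 kcal/mol, beside 12.4 kcal/mol computed in the conductor-like model of acetonitrile; the gap, 3.6 kcal/mol, lies outside the margin; with nothing taken off the gap would be 1.8 kcal/mol: on this step the rule does worse than leaving the barrier as it is.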